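How high is the barrier when these two molecules add to each other, and how far does that number shift from one calculation to the next?

The bonds change in a ring of five reacting atoms at the transition state of this reaction: `C[CH:8]=[N+:5]=[N-:9].C[C:7]([N+](=O)[O-])=[CH2:3]>>C[C@@H:8]1[N:5]=[N:9][CH2:3][C@@:7]1(C)[N+](=O)[O-]`. Three of those atoms, C8, N5 and N9, come from `CC=[N+]=[N-]`, and two, C7 and C3, come from `C=C(C)[N+](=O)[O-]`.

Read the three-atom chain along its bonds. C8 carries a methyl group and one hydrogen and has a double bond to N5. N5 bears a formal positive charge and has a double bond to N9, which ends the chain with a formal negative charge. In the other molecule, C7 carries a methyl group and a nitro group and has a double bond to C3, a methylene end.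

Now bring the two ends of the chain to the two ends of that double bond. C8 meets C7, so C8-C7 forms. N9 meets C3, so N9-C3 forms in the same step. These two new bonds close the ring of `C[C@@H:8]1[N:5]=[N:9][CH2:3][C@@:7]1(C)[N+](=O)[O-]`. Going round that product ring from C8, you pass N5, N9, C3 and C7 and return to C8.

C8-N5 drops to a single bond. C7-C3 drops to a single bond. N5-N9 is drawn as a double bond on both sides of the arrow. The formal charges on N5 and N9 are gone in the drawn product, while the nitro group keeps its own.

Look at the new neighbours as well. C7 is now bonded to C8, C3, the methyl carbon and the nitrogen of the nitro group. C8 keeps its methyl group and its hydrogen and is bonded to N5 and C7. C3 remains a methylene, now between N9 and C7. The product is drawn with a defined configuration at C8 and at C7. That is the step whose barrier you asked about.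

No structure was relaxed in a solvent: each number there rests on single points at the gas-phase geometries and is set against the gas phase; energies are electronic, at B3LYP-D3(BJ)/def2-SVP, the barrier counted from the complex of the two partners; 0.5 kcal/mol or less counts as about the same. This step has a barrier of 13.6 kcal/mol in the gas phase. With the conductor-like model, acetonitrile lowers the barrier by 1.5 kcal/mol; toluene lowers it by 0.8 kcal/mol. With SMD, acetonitrile lowers the barrier by 1.5 kcal/mol; toluene lowers it by 0.7 kcal/mol. The conductor-like model and SMD lie within 0.5 kcal/mol of each other in the barrier, for each solvent. The charges are IAO charges. The labelled atoms are C8, N5 and N9 of the three-atom chain and C7 and C3 of the alkene, where C8-C7 and N9-C3 form and C8-N5 and C7-C3 each drop to a single bond. Signs aside, the labelled atoms bear 0.33 e less charge at the transition state than at the reactant end of the path. Of every 100 of the 7,221 steps computed alike whose labelled atoms bear over 0.10 e less charge, signs aside, at the transition state, acetonitrile in the conductor-like model lowers the barrier in 31, leaves it about the same in 37 and raises it in 32: this step is one of the 31 with the lower barrier; in SMD acetonitrile lowers this step's barrier.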